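At the reactant end of the path stand two molecules, `Br[C:4]#[N+:6][O-:7]` and `CC(=O)N[C:9](C)=[CH2:1]`. In the one, C4 carries the bromine atom and is triple-bonded to N6; N6 bears a positive formal charge, and O7, joined to N6 alone, bears a negative one. In the other, C9 carries a methyl group and the nitrogen of an acetamide group, and it is double-bonded to C1, a methylene end. Written as one step, the change is `Br[C:4]#[N+:6][O-:7].CC(=O)N[C:9](C)=[CH2:1]>>CC(=O)N[C@:9]1(C)[O:7][N:6]=[C:4](Br)[CH2:1]1`.

As drawn, from left to right, this step is a 1,3-dipolar cycloaddition of a nitrile oxide to an alkene.

Reading the two sides of the drawing against each other shows what has to change. C4-C1 forms and O7-C9 forms, and these are the two new bonds. C1-C9 drops to a single bond. C4-N6 is drawn triple on the left and double on the right, while O7-N6 is drawn single on both sides. On the right, the formal charges on N6 and O7 are gone. The atoms C1, C4, N6, O7 and C9 make up a five-membered ring there, with the bromine atom still on C4 and both the methyl group and the acetamide nitrogen still on C9.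

For all that comes next, the level is B3LYP-D3(BJ)/def2-SVP in the gas phase, the energies are given in electronic energy and a barrier is counted from the complex of the two partners, unless something else is named. Likewise, the bond orders are of Wiberg's kind, in the IAO basis and the charges are IAO charges. The atoms to watch are C4 with C1, and O7 with C9. In the calculation, at 3% of the stretch of the path in which the bonds change, the electronic energy at B3LYP-D3(BJ)/def2-SVP in the gas phase is 10.1 kcal/mol above the complex of the two partners, with C4-C1 at 2.51 Å (bond order 0.08), O7-C9 at 2.77 Å (0.04).

Where does the transition state lie? The transition state is reached at 20% of the stretch of the path in which the bonds change. How far have the two forming bonds come at that point, judged by their bond orders? Early or late is judged here by the bond orders: on average the two forming bonds have come 19% of their way at the transition state (early under 40%, late over 60%), which makes it early; the place on the way, in per cent of the stretch, is a second measure.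

How high does the path go? The calculation finds a barrier that comes to 12.6 kcal/mol in electronic energy above the complex of the two partners at B3LYP-D3(BJ)/def2-SVP in the gas phase. Beside it stands a barrier that comes to 16.1 kcal/mol in electronic energy above the complex of the two partners at ωB97M-V/def2-TZVP//B3LYP-D3(BJ)/def2-SVP in the gas phase.

Do C4-C1 and O7-C9 change together or one after the other? Along the path C4-C1 changes before O7-C9. In numbers, C4-C1 reaches half of its change at 34% of the stretch of the path in which the bonds change, and O7-C9 reaches half of its change at 63% of that stretch. The path runs in one stage.

What has become of C4-C1 and O7-C9 further along the stretch? At 74% of the stretch of the path in which the bonds change, the electronic energy at B3LYP-D3(BJ)/def2-SVP in the gas phase is 20.7 kcal/mol below the complex of the two partners, with C4-C1 at 1.55 Å (bond order 0.95), O7-C9 at 2.01 Å (0.53). The point at 74% of that stretch is not the path's end: its energy stands 21.6 kcal/mol above the minimum at the product end of the path. The step has a reaction energy that comes to -42.3 kcal/mol in electronic energy between the minima at the two ends of the path at B3LYP-D3(BJ)/def2-SVP in the gas phase. B3LYP-D3(BJ)/def2-SVP puts this step's reaction energy too high: on the same geometries ωB97M-V/def2-TZVP gives -52.7 kcal/mol.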